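I start where the forecaster started. It had the structures, the bonds that change, the level, the medium and the question. It had no number from the calculation. So I put the same drawing in front of me: `C[C:8]([CH:5]=[CH2:9])=[CH2:6].C/[N:4]=[CH:2]/C1OCCO1>>C[C:8]1=[CH:5][CH2:9][C@H:2](C2OCCO2)[N:4](C)[CH2:6]1`. The step drawn here, read from left to right, is a hetero-Diels-Alder reaction of a diene with a heterodienophile. Partner A is `[CH2:9]=[CH:5][C:8](=[CH2:6])C`, which bears C5, C6, C8 and C9, and partner B is `C/[N:4]=[CH:2]/C1OCCO1`, which bears C2 and N4.

Now I read the drawing. Partner A is a chain of four carbons: C6, C8, C5, C9. It has two double bonds, C8-C6 and C5-C9, and a methyl group on C8. Partner B is an imine, with a double bond between C2 and N4. N4 carries a methyl group. C2 carries a five-membered ring with two oxygen atoms. Two bonds form: C9-C2 and C6-N4. C5-C8 rises to a double bond. C9-C5 drops to a single bond. C8-C6 drops to a single bond. C2-N4 drops to a single bond. The product is a ring of six atoms: N4, C2, C9, C5, C8 and C6.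

Next, the forecaster's reasoning, one guess at a time. The forecaster reasoned that neither group on the imine would lower its empty orbital much. It thought the methyl group on C8 would make partner A only mildly rich in electrons. It thought such a pairing would be sluggish with no acid to bind the nitrogen. It expected a barrier to match.

The two new bonds came next. The forecaster reasoned that C2 would be the electrophilic end of the imine. It expected C9-C2 to be the shorter forming bond. The forecaster thought the lone pair and the methyl group on N4 would make that end less willing to accept electron density, and it expected C6-N4 to stay longer.

Then the look of the saddle point. The forecaster pictured both forming bonds as still clearly unformed, with the double bonds of partner A already starting to shift. It concluded that the transition state would be central.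

I leave the forecast there and turn to the calculation. The setting, unless another is named: enthalpy, ωB97M-V/def2-TZVP//B3LYP-D3(BJ)/def2-SVP, the gas phase, with a barrier measured from the separated molecules.

I begin with the frontier orbitals. For one pairing I note the HOMO of partner A at -6.4 eV at B3LYP-D3(BJ)/def2-SVP and the LUMO of partner B at -0.5 eV at B3LYP-D3(BJ)/def2-SVP. For the other pairing I note the HOMO of partner B at -6.7 eV at B3LYP-D3(BJ)/def2-SVP and the LUMO of partner A at -0.7 eV at B3LYP-D3(BJ)/def2-SVP. The gap from the HOMO of partner A to the LUMO of partner B at B3LYP-D3(BJ)/def2-SVP, 5.9 eV, and the gap from the HOMO of partner B to the LUMO of partner A at B3LYP-D3(BJ)/def2-SVP, 6.0 eV, are about the same.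

How high is the climb? The calculation reports a barrier that comes to 24.1 kcal/mol in enthalpy above the separated molecules at ωB97M-V/def2-TZVP//B3LYP-D3(BJ)/def2-SVP in the gas phase. The blind forecast of 27.5 kcal/mol for the barrier in enthalpy above the separated molecules at ωB97M-V/def2-TZVP//B3LYP-D3(BJ)/def2-SVP in the gas phase was 3.4 kcal/mol too high. Across the whole step I write down a reaction energy that comes to -31.1 kcal/mol in enthalpy between the separate, relaxed molecules of the two sides at ωB97M-V/def2-TZVP//B3LYP-D3(BJ)/def2-SVP in the gas phase.

What does the route look like? The path has a single stage. At the transition state the reacting atoms form a ring of six atoms, and the path is exo. That saddle point has a single imaginary frequency of 470i cm-1. C9-C2 makes up 51% of the stretching of the two forming bonds in the imaginary mode, and C6-N4 makes up 49% of the stretching of the two forming bonds in the imaginary mode.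

Now the distances. I want a reference for the new bonds, so I take the end of the path. The calculation has C9-C2 measuring 1.55 Å at the product end of the path and C6-N4 measuring 1.47 Å.

I step back to the saddle point and take one bond at a time. The optimised structure has C9-C2 measuring 2.24 Å at the transition state. The forecast of 2.15 Å for C9-C2 was 0.09 Å too short, which counts as a hit. The second new bond comes out with C6-N4 measuring 2.06 Å. The forecast of 2.45 Å for C6-N4 was 0.39 Å too long. The guess that C9-C2 would be the shorter forming bond does not hold.

Lengths are one measure. Bond orders are the other. By bond order is meant the Wiberg bond order in the IAO basis, by charge the IAO charge, at B3LYP-D3(BJ)/def2-SVP. The bond order of C9-C2 at the transition state, 0.35, is smaller than that of C6-N4, 0.41. C9-C2 has covered 36% of the way to its product bond order at the transition state, and C6-N4 has covered 41% of the way to its product bond order. The two forming bonds have made 38% of their change in bond order on average.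

I check the old bonds as well. Within partner A the calculation has a C5-C8 bond order of 1.35, a C9-C5 bond order of 1.51 and a C8-C6 bond order of 1.43. Within partner B I note a C2-N4 bond order of 1.51.

One question remains, and I can settle it now. On the look of the transition state: the blind forecast that the transition state would be central does not hold: this is an early transition state.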